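`CC(=O)O[C@H:6]1[CH:4]=[CH:2][CH2:1][S:3]1(=O)=O`

C6-S3 and C1-S3 break in this step, and sulfur dioxide leaves. No new atom pair gets bonded. Everything else happens in the carbon chain that stays behind: C6-C4 rises to a double bond, C2-C1 rises to a double bond, and C4-C2 drops to a single bond. The full picture is `CC(=O)O[C@H:6]1[CH:4]=[CH:2][CH2:1][S:3]1(=O)=O>>CC(=O)O/[CH:6]=[CH:4]\[CH:2]=[CH2:1].O=[S:3]=O`.

The reactant `CC(=O)O[C@H:6]1[CH:4]=[CH:2][CH2:1][S:3]1(=O)=O` is a five-membered ring holding one sulfur and four carbons. The ester group is attached through its oxygen to C6, the ring carbon that is bonded to S3. C1, a methylene carbon, is the other neighbour of S3. Out come the diene `C=C/C=C\OC(C)=O` and `O=S=O`.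

One saddle point connects these two ends, but the note to self is that "the barrier" needs a definition before it means anything. What questions are open? How high is the climb? Where does the count begin? What happens to the number when the same structures go to other levels?

The convention for these notes comes before any energy: energies are given in electronic energy at ωB97M-V/def2-TZVP//B3LYP-D3(BJ)/def2-SVP in the gas phase, unless something else is named, and a barrier is counted from the reactant at its lowest located minimum. On that basis, the calculation assigns this step a 31.3 kcal/mol barrier in electronic energy above the reactant at its lowest located minimum at ωB97M-V/def2-TZVP//B3LYP-D3(BJ)/def2-SVP in the gas phase.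

Next, the starting point. One molecule goes in, so separated partners play no part on the reactant side. The end of the path is a starting point of its own, namely the minimum reached there. Counted from that point, the step has a 31.3 kcal/mol barrier in electronic energy above the minimum at the reactant end of the path at ωB97M-V/def2-TZVP//B3LYP-D3(BJ)/def2-SVP in the gas phase.

Now the level of theory, with the geometries left untouched. Keeping the structures of the saddle point and of the minima on both sides as B3LYP-D3(BJ)/def2-SVP gave them, the barrier in electronic energy above the reactant at its lowest located minimum in the gas phase is 16.7 kcal/mol at B3LYP-D3(BJ)/def2-SVP, 26.6 kcal/mol at M06-2X/6-31G(d), 28.6 kcal/mol at M06-2X/def2-TZVP, 26.7 kcal/mol at ωB97X-D/6-311+G(d,p) and 31.3 kcal/mol at ωB97M-V/def2-TZVP.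

How far does each level stand from the level of the geometries? To begin with, set against B3LYP-D3(BJ)/def2-SVP, M06-2X/6-31G(d)//B3LYP-D3(BJ)/def2-SVP raises the barrier, counted from the reactant at its lowest located minimum, by 10.0 kcal/mol, both in electronic energy in the gas phase. For the same functional with the other basis set, set against B3LYP-D3(BJ)/def2-SVP, M06-2X/def2-TZVP//B3LYP-D3(BJ)/def2-SVP raises the barrier, counted from the reactant at its lowest located minimum, by 11.9 kcal/mol, both in electronic energy in the gas phase. On the third comparison, set against B3LYP-D3(BJ)/def2-SVP, ωB97X-D/6-311+G(d,p)//B3LYP-D3(BJ)/def2-SVP raises the barrier, counted from the reactant at its lowest located minimum, by 10.0 kcal/mol, both in electronic energy in the gas phase.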